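`O=[c:5]1[o:9][n:2][c:6](-[c:4]2ccccc2Cl)[o:1]1`

The bonds to be made and broken run among six labelled atoms, C4, N2, C6, O1, C5 and O9, in `O=[c:5]1[o:9][n:2][c:6](-[c:4]2ccccc2Cl)[o:1]1>>O=[C:5]=[O:9].Clc1cccc[c:4]1[N:2]=[C:6]=[O:1]`. The step drawn here, read from left to right, is a loss of carbon dioxide from a dioxazolone to an isocyanate (the Lossen type).

What is the starting molecule? It is a five-membered ring, with C5, O9, N2, C6 and O1 in that order around it and a bond from O1 closing back to C5. C5 carries a carbonyl oxygen outside the ring and is bonded to both ring oxygens, O9 and O1. O9 is joined to N2, and N2 is joined to C6. C6 stands between N2 and O1 and bears the ring's one substituent, a chlorophenyl group attached through C4. The chlorine stands on the benzene carbon next to C4.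

Which bonds of the five-membered ring are lost? N2-O9 breaks, and C5-O1 breaks on the opposite side of the ring. These two breaks divide the ring into two fragments. C5, O9 and the carbonyl oxygen make up one fragment, and C6, N2 and O1 make up the other.

What becomes of the chlorophenyl group? C4-C6 breaks and C4-N2 forms, so the group is bonded to C6 on the left of the arrow and to N2 on the right. That makes three bonds that break and one that forms. The five other benzene carbons and the chlorine keep their bonds as drawn.

What is new in the products? O9-C5 rises to a double bond, and C5 now bears two double bonds to oxygen in carbon dioxide, `O=C=O`. C6-O1 rises to a double bond, and C6 now bears double bonds to both N2 and O1, while N2 bears C4 in the isocyanate `O=C=Nc1ccccc1Cl`.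

Counted from the reactant at its lowest located minimum; in this class one molecule passes through the saddle point; all at B3LYP-D3(BJ)/def2-SVP, geometries and harmonic frequencies too, as an ideal gas at 298.15 K and 1 atm. The Gibbs free energy of activation is the electronic barrier plus the changes in zero-point energy and thermal enthalpy, plus the entropy term, which is minus the temperature times the change in entropy. A correction of -4.2 kcal/mol leads from 39.2 kcal/mol in electronic energy to 35.0 kcal/mol in free energy. One molecule keeps its translation and nearly all its rotation: the entropy term alone comes to -1.8 kcal/mol. Four in five of 233 counted reactions of the class show a correction from -4.8 kcal/mol to -3.7 kcal/mol, median -4.2 kcal/mol; here it lies inside that range. A margin of 0.6 kcal/mol around the electronic barrier less 4.2 kcal/mol took in at least four in five of these reactions: keep it for a further reaction. 39.2 kcal/mol less 4.2 kcal/mol leaves 35.0 kcal/mol; computed: 35.0 kcal/mol; the gap, 0.0 kcal/mol, lies inside the margin.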